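`O=C(C(F)(F)F)[C@:8]1(C(F)(F)F)[CH2:6][C:3](=O)[O:4]1>>O=[C:3]=[CH2:6].O=C(C(F)(F)F)[C:8](C(F)(F)F)=[O:4]`

`O=[C:3]1[CH2:6][C@@:8](C2CCC2)(C(F)(F)F)[O:4]1>>O=[C:3]=[CH2:6].FC(F)(F)[C:8](C1CCC1)=[O:4]`

As drawn, from left to right, either reaction is a [2+2] cycloreversion of a beta-lactone to a ketene and a carbonyl compound.

The single change between the two structures is the group on C8: the trifluoroacetyl member carries a trifluoroacetyl group there, and the cyclobutyl member carries a cyclobutyl ring. Each starting molecule is a four-membered lactone with C3, O4, C8 and C6 in that order around the ring. C3 is the lactone carbonyl carbon, O4 is the ring oxygen and C6 is a methylene carbon. C8 carries no hydrogen: it is bonded to O4, C6, a trifluoromethyl group and the group that varies.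

In both reactions two ring bonds break, C6-C8 and O4-C3, and they lie opposite each other in the ring. C6-C3 rises to a double bond, and C8-O4 rises to a double bond.

The varied group sits directly on a reacting atom, C8. In the trifluoroacetyl member, the atom joined to C8 is a carbonyl carbon that bears a further trifluoromethyl group. In the cyclobutyl member, that atom is a carbon of the saturated four-carbon ring.

C3 and C6 leave as ketene in both reactions. C8 and O4 become a new carbonyl group. The trifluoroacetyl member gives a diketone with its two carbonyl groups side by side, each bearing a trifluoromethyl group. The cyclobutyl member gives a ketone with a trifluoromethyl group and a cyclobutyl ring on its carbonyl carbon.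

A barrier means, for both members, the height above the reactant at its lowest located minimum; the level B3LYP-D3(BJ)/def2-SVP and the gas phase apply to every barrier here; both kinds of energy rest on the geometries computed at B3LYP-D3(BJ)/def2-SVP, and the harmonic frequencies are computed there too; which barrier is the lower is said only for gaps over 1.0 kcal/mol; zero-point-corrected means that the zero-point energy of the harmonic vibrations is added to the electronic energy. For the trifluoroacetyl member the barrier in electronic energy is 52.6 kcal/mol, for the cyclobutyl member it is 56.1 kcal/mol; the trifluoroacetyl member's is the lower by 3.5 kcal/mol. In the zero-point-corrected energy the barrier is 49.4 kcal/mol for the trifluoroacetyl member and 53.1 kcal/mol for the cyclobutyl member: the two lie 3.7 kcal/mol apart, and the trifluoroacetyl member has the lower barrier. The change from electronic energy to the zero-point-corrected energy moves the trifluoroacetyl member's barrier by -3.2 kcal/mol and the cyclobutyl member's by -3.0 kcal/mol; taken as the cyclobutyl member's barrier less the trifluoroacetyl member's, the gap is +3.5 kcal/mol in electronic energy and +3.7 kcal/mol in the zero-point-corrected energy, a move of 0.2 kcal/mol. For the 170 pairs counted in this class, which 138 reactions make up, the same change of the kind of energy moves a barrier by 3.0 kcal/mol in the median and a pair's gap by 0.2 kcal/mol, sizes without sign; eight of ten gaps move by 0.5 kcal/mol or less; 129 of the pairs have a gap that is called in electronic energy: in the zero-point-corrected energy the order is kept in 124 of these, turned round in none and too close to call in 5; this pair is one of those counted. Should a further pair of this class come up, the gap in the zero-point-corrected energy is estimated as the gap in electronic energy, plus or minus 0.5 kcal/mol in eight cases of ten; a single barrier is another matter: its median move, 3.0 kcal/mol, is at least twice the gap's, 0.2 kcal/mol; none of these numbers says how accurate the harmonic treatment is. Here the gap moves by 0.2 kcal/mol, which is within the allowance of 0.5 kcal/mol; the trifluoroacetyl member has the lower barrier in electronic energy and in the zero-point-corrected energy alike: the order holds.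

How often such an estimate holds was counted on some computed cases of the class; for further cases it may hold less often.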